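`CC/[CH:6]=[CH:5]\[CH:1]=[CH2:7].CCOC(=O)[C:2]#[CH:3]`

The ring of reacting atoms in which the bonds change has six members at the saddle point: C7, C1, C5, C6, C3 and C2. They belong to this reaction: `CC/[CH:6]=[CH:5]\[CH:1]=[CH2:7].CCOC(=O)[C:2]#[CH:3]>>CCOC(=O)[C:2]1=[CH:3][C@@H:6](CC)[CH:5]=[CH:1][CH2:7]1`.

As drawn, from left to right, this step is a Diels-Alder reaction with an alkyne as the dienophile.

Turning an acyl group about its bond to the alkyne carbon can give more than one saddle point, and only one of them is given here, so its barrier is not shown to be the lowest; in a check of twelve reactions of ester and ketone alkynes (b3lyp-d3bj with def2-svp, three starts each, one group turned) two or three were found, the next about as high as the lowest on ten.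

What are the two molecules? The first is an open-chain diene. C7 is a methylene end, double-bonded to C1; C1 is singly bonded to C5, and C5 is double-bonded to C6. C6 bears an ethyl group, drawn cis to C1 across C5-C6. The second is ethyl propiolate: its C2-C3 triple bond carries the ester group on C2 and a hydrogen on C3.

Which bonds change? C7-C2 forms, and C6-C3 forms. C7-C1 drops to a single bond, and so does C5-C6. C1-C5 rises to a double bond. C2-C3 drops to a double bond.

What is new in the product? A six-membered carbon ring closes through the two new bonds. In it C2 bears the ester group, C7 is a methylene, and C1, C5 and C3 each bear one hydrogen. C6 is a stereocentre with the ethyl group and one hydrogen, drawn in one configuration.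

In the steps of this class two molecules meet at the saddle point; either barrier is a height above the separated molecules; energies, harmonic frequencies and geometries are from B3LYP-D3(BJ)/def2-SVP, each gas ideal, 1 atm, 298.15 K.

From electronic to Gibbs free energy a barrier adds three changes: zero-point energy, thermal enthalpy, and entropy times minus the temperature.

This step's correction, +13.7 kcal/mol, is the barrier in free energy, 30.6 kcal/mol, less the electronic barrier, 16.9 kcal/mol.

Taken alone the entropy term amounts to +13.2 kcal/mol; joining two freely moving molecules into one unit at the saddle point trades translation and rotation for vibration.

In the 377 steps counted for this class the median correction is +13.5 kcal/mol, four in five from +11.9 kcal/mol to +15.3 kcal/mol; this step's correction lies inside that range.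

The rule to carry over: electronic barrier plus 13.5 kcal/mol gives the barrier in free energy, within 1.8 kcal/mol for at least four in five counted steps.

Checked on this step itself: 30.4 kcal/mol from the rule, 30.6 kcal/mol from the calculation, a distance of 0.2 kcal/mol, inside the margin.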